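The drawing to read is `C[N:2]=[N+:6]=[N-:3].Fc1cc(F)cc([C:1]#[CH:5])c1>>C[n:2]1[n:6][n:3][cH:5][c:1]1-c1cc(F)cc(F)c1`. On the azide, N2 carries the methyl group, N3 is the bare end nitrogen, and N6 sits between them. On the alkyne, C1 carries the aryl ring with a fluorine on each meta position, and C5 carries a single hydrogen. Two bonds form, N2-C1 and N3-C5. The product is a five-membered ring of three nitrogens and two carbons. The methyl group and the aryl ring end up on neighbouring ring atoms.

The step drawn here, read from left to right, is a 1,3-dipolar cycloaddition of an azide to an alkyne.

From the structures one would expect a real price for getting there. The forecaster reasoned that the azide must bend and that the alkyne must distort out of line. It assumed that a plain pair of methyl azide and acetylene could serve as the reference. It reasoned that the aryl group would pull the barrier down slightly. It judged that bringing the methyl group toward the aryl ring would push the barrier up slightly. For the overall energy, the forecaster reasoned that two new sigma bonds would replace one pi bond of each partner. It expected the new ring to add stabilisation of its own. It also expected the methyl and aryl groups on neighbouring atoms to trim the release a little.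

For the figures that come next, barriers are counted from the separated molecules; unless something else is named they are given in electronic energy, in the gas phase, at ωB97M-V/def2-TZVP//B3LYP-D3(BJ)/def2-SVP. The calculation arrives at a barrier in electronic energy above the separated molecules at ωB97M-V/def2-TZVP//B3LYP-D3(BJ)/def2-SVP in the gas phase that comes to 18.6 kcal/mol. The blind forecast of 25.0 kcal/mol for the barrier in electronic energy above the separated molecules at ωB97M-V/def2-TZVP//B3LYP-D3(BJ)/def2-SVP in the gas phase lies 6.4 kcal/mol over the calculated value.

That figure is bare electronic energy, and there are other ways to count the same saddle point. Zero-point energy is the vibrational energy that a molecule keeps even at absolute zero. Adding it brings us to a barrier in electronic energy with zero-point energy above the separated molecules at ωB97M-V/def2-TZVP//B3LYP-D3(BJ)/def2-SVP in the gas phase that comes to 19.3 kcal/mol. Enthalpy comes in as a barrier in enthalpy above the separated molecules at ωB97M-V/def2-TZVP//B3LYP-D3(BJ)/def2-SVP in the gas phase that comes to 18.9 kcal/mol. Free energy is the next kind to look at, with a barrier in free energy (harmonic, 1 atm) above the separated molecules at ωB97M-V/def2-TZVP//B3LYP-D3(BJ)/def2-SVP in the gas phase that comes to 30.9 kcal/mol. The Grimme treatment of the low modes gives a barrier in free energy (low modes after Grimme, 1 atm) above the separated molecules at ωB97M-V/def2-TZVP//B3LYP-D3(BJ)/def2-SVP in the gas phase that comes to 31.9 kcal/mol. A change of standard state brings us to a barrier in free energy (harmonic, 1 M) above the separated molecules at ωB97M-V/def2-TZVP//B3LYP-D3(BJ)/def2-SVP in the gas phase that comes to 29.0 kcal/mol. With the Grimme treatment on top, the figure stands as a barrier in free energy (low modes after Grimme, 1 M) above the separated molecules at ωB97M-V/def2-TZVP//B3LYP-D3(BJ)/def2-SVP in the gas phase that comes to 30.0 kcal/mol.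

The count can also start somewhere else, at the complex that the two partners form. From there the calculation reports a barrier in electronic energy above the complex of the two partners at ωB97M-V/def2-TZVP//B3LYP-D3(BJ)/def2-SVP in the gas phase that comes to 23.0 kcal/mol. The same starting point in free energy yields a barrier in free energy (harmonic, 1 M) above the complex of the two partners at ωB97M-V/def2-TZVP//B3LYP-D3(BJ)/def2-SVP in the gas phase that comes to 25.6 kcal/mol.

Now to where the step leads. The two sides differ by a -74.5 kcal/mol reaction energy in electronic energy between the separate, relaxed molecules of the two sides at ωB97M-V/def2-TZVP//B3LYP-D3(BJ)/def2-SVP in the gas phase. The blind forecast of -60.0 kcal/mol for the reaction energy in electronic energy between the separate, relaxed molecules of the two sides at ωB97M-V/def2-TZVP//B3LYP-D3(BJ)/def2-SVP in the gas phase lies 14.5 kcal/mol over the calculated value. The path runs to a -70.2 kcal/mol reaction energy in electronic energy between the minima at the two ends of the path at ωB97M-V/def2-TZVP//B3LYP-D3(BJ)/def2-SVP in the gas phase. The path also shows a -68.1 kcal/mol reaction energy in electronic energy between the minima at the two ends of the path at B3LYP-D3(BJ)/def2-SVP in the gas phase.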